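The reactant end of the path holds a diazo compound and an alkyne, and the reaction as drawn, with labels on the reacting atoms, is `CC[C:3](C)=[N+:5]=[N-:1].c1cncc(C[C:6]#[CH:2])c1>>CC[C@:3]1(C)[N:5]=[N:1][C:6](Cc2cccnc2)=[CH:2]1`. The step drawn here, read from left to right, is a 1,3-dipolar cycloaddition of a diazo compound to an alkyne.

At this end C3 and C2 share no bond, and neither do N1 and C6. In the diazo compound, C3 carries an ethyl group and a methyl group and is doubly bonded to N5. N5 bears the formal positive charge and is doubly bonded to the terminal N1, which bears the formal negative charge. In the alkyne, C2 is the terminal carbon with its hydrogen, and C6 carries a methylene group linked to a pyridine ring. Two bonds form, C3-C2 and N1-C6, and they close a ring of five atoms: C3, N5, N1, C6 and C2. C3-N5 drops to a single bond, and C2-C6 drops to a double bond. In the drawn product C3 is a ring carbon with four single bonds, carrying both the ethyl group and the methyl group, and the ring holds no formal charges. C2 keeps its hydrogen, and C6 keeps the methylene group. The pyridine ring keeps all its drawn bonds.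

The setting, unless another is named: electronic energy, B3LYP-D3(BJ)/def2-SVP, the gas phase, with a barrier measured from the complex of the two partners. By bond order is meant the Wiberg bond order in the IAO basis.

The atom pairs to look at are C3 with C2 and N1 with C6. At 25% of the stretch of the path in which the bonds change, the electronic energy at B3LYP-D3(BJ)/def2-SVP in the gas phase is 16.6 kcal/mol above the complex of the two partners, with C3-C2 at 2.28 Å (bond order 0.24), N1-C6 at 2.43 Å (0.18).

Where does the transition state lie? 29% of the stretch of the path in which the bonds change lies before the transition state.

How high is the transition state? The calculation gives a barrier of 16.8 kcal/mol in electronic energy above the complex of the two partners at B3LYP-D3(BJ)/def2-SVP in the gas phase; right beside it stands a barrier of 18.2 kcal/mol in electronic energy above the complex of the two partners at ωB97M-V/def2-TZVP//B3LYP-D3(BJ)/def2-SVP in the gas phase.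

How far have the two forming bonds come at the transition state? At the transition state the two forming bonds stand, on average, at 24% of their change in bond order; under 40% counts as early and over 60% as late, so it is early; the per cent of the stretch measures something else, the place on the way. The path runs in one stage.

How long are C3-C2 and N1-C6 near the close of the stretch? At 97% of the stretch of the path in which the bonds change, the electronic energy at B3LYP-D3(BJ)/def2-SVP in the gas phase is 41.0 kcal/mol below the complex of the two partners, with C3-C2 at 1.55 Å (bond order 0.98), N1-C6 at 1.59 Å (0.95). The path goes on beyond the point at 97% of that stretch: the energy there is still 8.5 kcal/mol above the minimum at the product end of the path. The step as drawn has a -49.5 kcal/mol reaction energy in electronic energy between the minima at the two ends of the path at B3LYP-D3(BJ)/def2-SVP in the gas phase.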